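`C[C:3](F)=[C:8]=O.C[C:9]1=[CH:6]C1`

Which bonds have to be made and broken between the labelled atoms C3, C8, C6 and C9? The reaction as drawn answers that: `C[C:3](F)=[C:8]=O.C[C:9]1=[CH:6]C1>>C[C@:3]1(F)[C:8](=O)[C@H:6]2C[C@@:9]12C`.

The step drawn here, read from left to right, is a [2+2] cycloaddition of a ketene with an alkene to a cyclobutanone.

What is the ketene here? It is `C[C:3](F)=[C:8]=O`. C3 bears a methyl group and a fluorine atom, and a double bond joins it to C8. C8 carries a double bond to oxygen and has no substituent of any other kind.

What is the alkene? It is `C[C:9]1=[CH:6]C1`, a cyclopropene: a three-membered ring of C9, C6 and one methylene carbon, with the double bond between C9 and C6. C9 bears a methyl group, and C6 bears a hydrogen atom. Each of the two is also bonded to the ring methylene carbon.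

Which atom of the ketene pairs with which atom of the alkene? C3, the carbon with the methyl group and the fluorine atom, pairs with C9, the ring carbon with the methyl group. C8, the carbonyl carbon, pairs with C6, the ring carbon with the hydrogen atom. C3-C9 forms and C8-C6 forms: two new bonds.

What becomes of the two double bonds that react? C3-C8 drops to a single bond, and C6-C9 drops to a single bond. No bond is broken outright. The carbon-oxygen double bond on C8 and the two bonds to the ring methylene carbon stand in the product as they stand in the reactants.

What is new in the product, `C[C@:3]1(F)[C:8](=O)[C@H:6]2C[C@@:9]12C`? A four-membered ring of C3, C8, C6 and C9 is new, and it shares C6-C9 with the three-membered ring. C8 is now a ketone carbon between C3 and C6.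

B3LYP-D3(BJ)/def2-SVP, gas phase, for energies, geometries and harmonic frequencies alike; in this class two molecules meet at the saddle point, and both barriers count from the separated molecules.

Vibrations keep half a quantum each even at absolute zero: the zero-point energy; its change on the way to the saddle point goes into the barrier.

This reaction's barrier: 4.7 kcal/mol in electronic energy, 5.6 kcal/mol with zero-point energy; the correction is +0.9 kcal/mol.

Four in five of 86 counted reactions of the class show a correction from +0.9 kcal/mol to +1.9 kcal/mol, median +1.4 kcal/mol.

For a further reaction of the class: its electronic barrier plus 1.4 kcal/mol, margin 0.5 kcal/mol: enough in at least four of five counted reactions.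

4.7 kcal/mol plus 1.4 kcal/mol makes 6.1 kcal/mol; computed: 5.6 kcal/mol; the gap, 0.5 kcal/mol, lies inside the margin.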